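`C[C:1]([CH:8]=[CH2:2])=[CH2:4].Brc1ccc(C[CH:6]=[O:7])cc1`

Let us start with what sits on the reacting atoms. C1 carries a methyl group and is bonded to the methylene end C4 and to C8, and C8 carries the other methylene end, C2. C6 is the aldehyde carbon, double-bonded to O7, and it bears a benzyl group with a bromine para on its ring. We write the step out on the board: `C[C:1]([CH:8]=[CH2:2])=[CH2:4].Brc1ccc(C[CH:6]=[O:7])cc1>>C[C:1]1=[CH:8][CH2:2][O:7][C@H:6](Cc2ccc(Br)cc2)[CH2:4]1`.

The step drawn here, read from left to right, is a hetero-Diels-Alder reaction of a diene with a heterodienophile.

Two bonds form, C4-C6 and C2-O7, and a six-membered ring closes. In the drawing C1-C8 rises to a double bond, while C4-C1, C8-C2 and C6-O7 each drop to a single bond. The transition state we are looking at is the exo one.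

How hard should this be? The forecaster reasoned that an aldehyde with no acid to activate it would be a reluctant partner for the diene. It expected a large energy gap between the orbitals of the two partners. It thought that the strong carbonyl pi bond would add to that reluctance. It expected a barrier distinctly above that of an all-carbon cycloaddition. The forecaster reasoned that trading pi bonds for two new sigma bonds would release energy. It judged that the strong carbonyl pi bond would hold that release back, and it thought that the new ring and the lost conjugation of the diene would do the same.

Now for the climb itself. Here the level is ωB97M-V/def2-TZVP//B3LYP-D3(BJ)/def2-SVP in the gas phase, energies are told in electronic energy and a barrier is measured from the separated molecules, save where something else is named. The calculation gives a barrier that comes to 23.6 kcal/mol in electronic energy above the separated molecules at ωB97M-V/def2-TZVP//B3LYP-D3(BJ)/def2-SVP in the gas phase. On the height of this climb, the blind forecast of 30.0 kcal/mol for the barrier in electronic energy above the separated molecules at ωB97M-V/def2-TZVP//B3LYP-D3(BJ)/def2-SVP in the gas phase was 6.4 kcal/mol too high.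

That is the bare electronic figure, and we can now dress it term by term. Zero-point energy is the vibrational energy that a molecule keeps even in its lowest state. With that term included we stand at a barrier that comes to 25.5 kcal/mol in electronic energy with zero-point energy above the separated molecules at ωB97M-V/def2-TZVP//B3LYP-D3(BJ)/def2-SVP in the gas phase. Enthalpy comes next, with a barrier that comes to 24.7 kcal/mol in enthalpy above the separated molecules at ωB97M-V/def2-TZVP//B3LYP-D3(BJ)/def2-SVP in the gas phase. Free energy then brings a barrier that comes to 38.6 kcal/mol in free energy (harmonic, 1 atm) above the separated molecules at ωB97M-V/def2-TZVP//B3LYP-D3(BJ)/def2-SVP in the gas phase. The treatment of the low modes leaves us with a barrier that comes to 39.6 kcal/mol in free energy (low modes after Grimme, 1 atm) above the separated molecules at ωB97M-V/def2-TZVP//B3LYP-D3(BJ)/def2-SVP in the gas phase. The standard state is the last term, and on the harmonic treatment we find a barrier that comes to 36.7 kcal/mol in free energy (harmonic, 1 M) above the separated molecules at ωB97M-V/def2-TZVP//B3LYP-D3(BJ)/def2-SVP in the gas phase. The Grimme treatment has its counterpart in a barrier that comes to 37.7 kcal/mol in free energy (low modes after Grimme, 1 M) above the separated molecules at ωB97M-V/def2-TZVP//B3LYP-D3(BJ)/def2-SVP in the gas phase.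

So far we have counted from the separated molecules. The two partners can also sit together as a complex at the reactant end of the path, and that minimum is a starting point of its own. From there we have a barrier that comes to 26.4 kcal/mol in electronic energy above the complex of the two partners at ωB97M-V/def2-TZVP//B3LYP-D3(BJ)/def2-SVP in the gas phase. The same zero carries a barrier that comes to 29.2 kcal/mol in free energy (low modes after Grimme, 1 atm) above the complex of the two partners at ωB97M-V/def2-TZVP//B3LYP-D3(BJ)/def2-SVP in the gas phase.

Now to where the step leads. The calculation finds a reaction energy of -29.5 kcal/mol in electronic energy between the separate, relaxed molecules of the two sides at ωB97M-V/def2-TZVP//B3LYP-D3(BJ)/def2-SVP in the gas phase. We also have a reaction energy of -26.7 kcal/mol in electronic energy between the minima at the two ends of the path at ωB97M-V/def2-TZVP//B3LYP-D3(BJ)/def2-SVP in the gas phase. The smaller basis offers a reaction energy of -25.2 kcal/mol in electronic energy between the minima at the two ends of the path at B3LYP-D3(BJ)/def2-SVP in the gas phase. The blind forecast of -24.0 kcal/mol for the reaction energy in electronic energy between the separate, relaxed molecules of the two sides at ωB97M-V/def2-TZVP//B3LYP-D3(BJ)/def2-SVP in the gas phase was 5.5 kcal/mol too high.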